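`c1ccc([C:4]([CH:2]=[CH2:8])=[CH2:5])cc1.N#C[C:7]#[CH:6]>>N#C[C:7]1=[CH:6][CH2:5][C:4](c2ccccc2)=[CH:2][CH2:8]1`

`CC(C)(C)[C:4]([CH:2]=[CH2:8])=[CH2:5].N#C[C:7]#[CH:6]>>CC(C)(C)[C:4]1=[CH:2][CH2:8][C:7](C#N)=[CH:6][CH2:5]1`

The two reactions shown share their class: either one, taken from left to right as drawn, is a Diels-Alder reaction with an alkyne as the dienophile.

The single change between the two structures is the group on C4: phenyl in the phenyl member, tert-butyl in the tert-butyl member. On the left-hand side of each reaction stand two separate molecules. One is an open chain of four carbons, C8, C2, C4 and C5, with the double bonds C8-C2 and C4-C5 joined through the single bond C2-C4. The other is the alkyne, with the triple bond C7-C6, a cyano group on C7 and a hydrogen on C6. On the right-hand side of each reaction stands one molecule, with a six-membered ring of C8, C2, C4, C5, C6 and C7. In both members, the new single bonds C8-C7 and C5-C6 form, and C2-C4 rises to a double bond. C8-C2 and C4-C5 each drop to a single bond. The triple bond C7-C6 is lost, and a double bond joins these two atoms on the right-hand side. The varied group stands on C4 on both sides, directly on an atom whose bonds change. On the right-hand side, C4 lies across the ring from C7, the atom with the cyano group.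

The same structures, optimised at B3LYP-D3(BJ)/def2-SVP, are used for both kinds of energy, and the harmonic frequencies come from that level; one definition serves both members: right-hand side less left-hand side, taken between the separate, relaxed molecules of the two sides; the reaction energies compared come from the single level B3LYP-D3(BJ)/def2-SVP, for the gas phase; lower means further towards the negative; at 1.0 kcal/mol or less apart, two reaction energies are too close to call; the zero-point-corrected energy of a molecule is its electronic energy together with what its harmonic vibrations hold at absolute zero.

In electronic energy the reaction energy of the phenyl member is -70.2 kcal/mol and that of the tert-butyl member -71.7 kcal/mol: the tert-butyl member is lower in reaction energy by 1.5 kcal/mol.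

For the reaction energy in the zero-point-corrected energy the calculation returns -65.2 kcal/mol for the phenyl member and -66.6 kcal/mol for the tert-butyl member; the difference comes to 1.4 kcal/mol, and the lower value belongs to the tert-butyl member.

Subtracting the phenyl member's reaction energy from the tert-butyl member's gives the energy of a formal exchange: the tert-butyl member's reaction forwards, the phenyl member's backwards.

As the kind of energy changes, the phenyl member's reaction energy shifts by +5.0 kcal/mol, the tert-butyl member's by +5.1 kcal/mol; the difference was -1.5 kcal/mol and becomes -1.4 kcal/mol: a change of 0.1 kcal/mol.

The count for this class covers 112 pairs built from 157 reactions: the median sizes are 4.7 kcal/mol for the shift of a reaction energy and 0.2 kcal/mol for the change of a difference; in eight pairs out of ten the change stays at 0.4 kcal/mol or less; of 92 pairs with a lower member in electronic energy, that member is still the lower in the zero-point-corrected energy in 90, the other one in none, and the call is too close in 2; the pairs counted for the class include this pair.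

Given a further pair from this class, the difference in electronic energy is kept as the estimate in the zero-point-corrected energy, with 0.4 kcal/mol either way covering eight cases out of ten; of the 92 ranked pairs the ranking survives in 90; single reaction energies are shifted at least twice as much, 4.7 kcal/mol against 0.2 kcal/mol in the median; the counts compare one setting with the other and give no verdict on the harmonic treatment.

The rule, applied to this pair, misses by 0.1 kcal/mol, within the 0.4 kcal/mol allowed; the tert-butyl member stays the lower member, in electronic energy and in the zero-point-corrected energy.

How often such an estimate holds was counted on some computed cases of the class; for further cases it may hold less often.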